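`CO[C@H]1C[C@@H:7]2[N:8]=[N:5][C@@:4]1(C)[N:1]=[N:6]2`

How far along its path does the saddle point of this step lie, and where does that stand among the steps of its class?

A methyl group stands on C4 and a single hydrogen on C7, the two bridgehead carbons of the reactant in `CO[C@H]1C[C@@H:7]2[N:8]=[N:5][C@@:4]1(C)[N:1]=[N:6]2>>CO[C@H]1C[CH:7]=[N:8][N:5]=[C:4]1C.[N:6]#[N:1]`. Next to C4 lies a ring carbon that bears a methoxy group and a hydrogen. Next to C7 lies a methylene group, and these two neighbouring carbons are bonded to each other. Each bridgehead is also bonded to two nitrogens: C4 to N1 and N5, C7 to N6 and N8. N1 is joined to N6 by a double bond, and N5 is joined to N8 by a double bond. C4 and C7 are thus linked by three bridges of two atoms each: N1 and N6, N5 and N8, and the two carbons with the methoxy group. Methyl and methoxy are the only groups in the molecule beyond hydrogen. The products are `CO[C@H]1CC=NN=C1C` and `N#N`.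

As drawn, from left to right, this step is a retro-Diels-Alder loss of dinitrogen from the bicyclic adduct of an azine and an alkene.

Two bonds break in this step: C4-N1 and N6-C7. These two bonds tie the N1-N6 unit to the bridgeheads, and with them gone the unit departs as dinitrogen, in which N1-N6 rises to a triple bond. The two breaking bonds differ at their carbon ends: C4-N1 ends on the carbon with the methyl group, N6-C7 on the carbon with the hydrogen. In the part that remains, C4-N5 rises to a double bond, C7-N8 rises to a double bond, and N8-N5 drops to a single bond. The organic product is a six-membered ring. Its ring runs from C4 through N5, N8 and C7 to the methylene carbon, then to the methoxy-bearing carbon and back to C4. C4 keeps its methyl group and C7 keeps its hydrogen. The methoxy-bearing carbon and the methylene carbon are drawn with the same neighbours on both sides of the reaction.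

A bond's progress is the share made of its change in Wiberg bond order from end to end of the path; the energies, electronic, in the gas phase, at B3LYP-D3(BJ)/def2-SVP, count from the minimum at the reactant end of the path. This step's barrier is 8.8 kcal/mol and its reaction energy -35.4 kcal/mol. The saddle point in numbers: C4-N1 1.82 Å (bond order 0.55) and N6-C7 1.80 Å (bond order 0.58). There the two breaking bonds have come 42% of their way on the mean; in its class, 376 steps computed alike, the median is 39% and eight of ten lie between 36% and 42%: this step lies at the upper edge of that span, within a point of its end. These steps split at their median reaction energy, -35.3 kcal/mol: the more downhill half has its saddle points at a median of 38%, the other half at 39%: within a point of each other: in this class the two halves do not part; this step is of the more downhill half. Beside two other classes computed alike, from the most downhill on, each with its median reaction energy and the median of how far the bonds have come at its saddle points: this step's class, 376 steps: -35.3 kcal/mol, 39%; a four-electron ring opening of a 2H-oxete, 237 steps: -27.4 kcal/mol, 49%; a loss of carbon dioxide from a 1,3,4-oxathiazol-2-one to a nitrile sulfide, 237 steps: +8.3 kcal/mol, 62%. On a next step of this step's class allow for 3 points to either side of the class's median: eight of ten or more of its steps lie within that.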